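In the drawn reaction `C/[CH:9]=[N+:2](/C)[O-:8].N#CC[N:4]=[CH2:7]>>C[C@@H:9]1[N:2](C)[O:8][CH2:7][N:4]1CC#N`, a methyl group and one hydrogen sit on C9, a methyl group and O8 sit on N2, a cyanomethyl group sits on N4, and two hydrogens sit on C7. As drawn, from left to right, this step is a 1,3-dipolar cycloaddition of a nitrone to an imine. The left side holds two molecules. The nitrone `C/[CH:9]=[N+:2](/C)[O-:8]` has C9 double-bonded to N2, with a formal positive charge on N2 and a formal negative charge on O8. The imine `N#CC[N:4]=[CH2:7]` has its methylene end, C7, double-bonded to N4. The right side holds one molecule, `C[C@@H:9]1[N:2](C)[O:8][CH2:7][N:4]1CC#N`, whose five-membered ring runs through C9, N2, O8, C7 and N4 and closes back on C9. Two bonds are new: C9-N4 joins the nitrone's carbon to the imine's nitrogen, and O8-C7 joins the nitrone's oxygen to the imine's carbon. No connection between atoms of the reactants is gone. C9-N2 drops to a single bond. N4-C7 drops to a single bond. The product carries no formal charge on N2 or O8. In the product, C9 is bonded to hydrogen, a methyl group, N2 and N4, and it is drawn as a defined stereocentre. N4 is bonded to C9, C7 and the cyanomethyl carbon. A reaction energy is the difference between the separate, relaxed molecules of the two sides; all energies are electronic energies in the gas phase; the geometries come from B3LYP-D3(BJ)/def2-SVP and stay the same at both levels. This step's reaction energy reads -24.8 kcal/mol at B3LYP-D3(BJ)/def2-SVP and -16.7 kcal/mol at B3LYP-D3(BJ)/def2-TZVP; the shift is +8.1 kcal/mol. In this class, with 73 steps counted, the shift has a median of +7.7 kcal/mol, eight of ten from +6.9 kcal/mol to +9.6 kcal/mol; among those counted, this step lies inside that span. With a further step of this class in hand, its reaction energy at B3LYP-D3(BJ)/def2-SVP plus 7.7 kcal/mol stands for the one at B3LYP-D3(BJ)/def2-TZVP, with a margin of 1.9 kcal/mol (how far that span reaches from its median); such a margin covers the move from one level to the other and says nothing of the error left at the second. For this step the rule yields -24.8 kcal/mol plus 7.7 kcal/mol, that is -17.1 kcal/mol; the value computed at B3LYP-D3(BJ)/def2-TZVP is -16.7 kcal/mol; the difference, 0.4 kcal/mol, is inside the margin.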